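The bonds that form and break are the first thing to read from this step, which starts from an aryl palladium alkene complex and ends in a palladium alkyl:

`[Pd:1]<-1([Br:2])([c:3]2c(O)ccc(NC3=C(c4ccccc4)C(NC3=O)=O)c2)(<-[CH2:5]=[CH2:4]1)<-[C:6]1N(C=CN1c1c(cc(C)cc1C)C)c1c(C)cc(cc1C)C>>[Pd:1]<-1(<-[C:6]2N(c3c(cc(C)cc3C)C)C=CN2c2c(C)cc(C)cc2C)([CH2:4][CH2:5][c:3]12cc(NC1C(NC(C=1c1ccccc1)=O)=O)ccc2O)[Br:2]`

In the drawing C3-C5 forms while Pd1-C5 breaks and Pd1-C3 loosens; C4-C5 drops from a double to a single bond, and Pd1-C4 goes from a dative to a single bond. The step is the shift of an aryl carbon from palladium to a bound alkene. The aryl ring attached at C3 carries a hydroxyl group on a neighbouring ring carbon, and an amino nitrogen stands opposite that hydroxyl group on the same ring. This nitrogen links the ring to a maleimide unit, whose other alkene carbon bears a phenyl group. The neural network potential OrbMol v2 yielded both energies and geometries. In the starting complex Pd1 holds a dimesityl imidazolylidene carbene and bromide. The carbene carbon is C6, set between the ring nitrogens of its heterocycle, while C4 and C5 are the carbons of the ethene held side-on to Pd1. In the end form, Pd1 is bonded to C4, C4 to C5, and C5 to the aryl carbon C3, and this chain joins the metal to the ring.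

The drawing leaves some matters open. Which ligand lies across the metal from each carbon in question? At the start C3 stands across Pd1 from Br2, at the end C4 from C6; rearranged forms were left out. Does the alkene have to turn before the aryl carbon reaches it? The alkene starts in the plane of the other ligands, so no turn from an upright form is in the barrier. What becomes of the aryl carbon on the metal once it has joined the alkene? At the end C3 still fills a site on Pd1, and the drawing gives this looser hold as an arrow.

The walk through the geometries starts with the new link between the aryl and alkene carbons. C3-C5 is 2.65 Å before the step, 1.91 Å at the saddle point and 1.52 Å after the step. The ties to the metal on the reacting side come next. Pd1-C3 goes from 2.02 Å before the step to 2.14 Å at the transition state. Pd1-C5 is 2.36 Å before the step, 2.39 Å at the transition state and 2.72 Å after the step. The ethene carbons, joined throughout, carry the following reading. C4-C5 moves from 1.35 Å before the step to 1.43 Å at the saddle and to 1.51 Å after the step. C4 is the carbon that becomes the alkyl end on palladium. At the saddle point Pd1-C4 is 2.07 Å, after the step 2.02 Å. The ligands that stay on the metal complete the picture. At the saddle point Pd1-C6 comes to 2.10 Å; it is 2.02 Å before the step and 2.16 Å after the step. Pd1-Br2 goes from 2.54 Å before the step to 2.48 Å at the saddle point and to 2.44 Å after the step.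

OrbMol v2 approximates ωB97M-V/def2-TZVPD, and a small network taught at that level on like steps corrected its electronic energies. One further reading remains before the energies. At the transition state the angle C6-Pd1-Br2 comes to 90°; it is 86° before the step and 93° after the step. The measure is gas-phase electronic energy, from the first minimum. This step carries an activation barrier of 17.0 kcal/mol. A single starting conformer stands behind the barrier. Counted from the start, the final form is 1.6 kcal/mol higher. Only this one step of the cycle was computed.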